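In `CC(=O)OC[C:3](=[C:5]=[O:1])[C:10](C)=[O:4]` the ketene unit runs through C3, C5 and O1, and C3 bears two substituents beside its double bond to C5. One is an acetoxymethyl group, joined through its methylene carbon. The other is an acetyl group, whose carbonyl carbon is C10 and whose oxygen is O4, with a methyl group on C10. C3 carries no hydrogen, and C5 bears nothing beyond C3 and O1. The acetate of the side chain has no label, and none of its bonds appears among those that change. In `C1C[C:2](=[O:7])C1` the carbonyl carbon C2 belongs to a four-membered carbocycle, with O7 as its oxygen and two ring methylene groups as its carbon neighbours. The whole step is drawn as `CC(=O)OC[C:3](=[C:5]=[O:1])[C:10](C)=[O:4].C1C[C:2](=[O:7])C1>>CC(=O)OC[C:3]1=[C:10](C)[O:4][C:2]2(CCC2)[O:7][C:5]1=[O:1]`. As drawn, from left to right, this step is a [4+2] cycloaddition of an alpha-oxoketene with a carbonyl compound to a 1,3-dioxin-4-one.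

The atoms O4, C10, C3 and C5 form a chain of four in the ketene partner, and C2 and O7 form the pair in cyclobutanone. O4-C2 forms, linking the acetyl oxygen to the ketone carbon. C5-O7 forms, linking the central ketene carbon to the ketone oxygen. Along the chain, O4-C10 drops to a single bond, C10-C3 rises to a double bond, and C3-C5 drops to a single bond. In the ketone partner, C2-O7 drops to a single bond. No hydrogen changes place and no atom leaves. The product `CC(=O)OC[C:3]1=[C:10](C)[O:4][C:2]2(CCC2)[O:7][C:5]1=[O:1]` contains a new six-membered ring of C3, C10, O4, C2, O7 and C5. In it C2 bears both ring oxygens and is the spiro centre shared with the four-membered ring, while C5 is a carbonyl carbon bearing O1 and O7.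

On geometries from B3LYP-D3(BJ)/def2-SVP throughout: electronic energies in the gas phase, with barriers from the complex of the two partners. The two molecules first bind to a complex that lies 6.3 kcal/mol below them at B3LYP-D3(BJ)/def2-SVP; from the separated molecules the saddle point stands at 1.4 kcal/mol: the barriers here count from the complex, where the climb starts. The depth of the complex is no sharp number here: in a double-zeta basis close partners borrow each other's basis functions, and that lowers both the complex and the transition state by a few kcal/mol against the separated molecules. From B3LYP-D3(BJ)/def2-SVP to ωB97M-V/def2-TZVP this step's barrier goes from 7.7 kcal/mol to 10.5 kcal/mol: by +2.8 kcal/mol. Over 248 steps of the class, computed alike, that change has a median of +3.2 kcal/mol; its middle eight tenths run from +2.1 kcal/mol to +3.8 kcal/mol: this step lies inside that span. A next step of this class computed alike: its barrier at B3LYP-D3(BJ)/def2-SVP plus the class's median, give or take 1.1 kcal/mol, is what to expect at ωB97M-V/def2-TZVP: it held in eight of ten or more of these steps. This step's own sum, 10.9 kcal/mol, misses its barrier at ωB97M-V/def2-TZVP by 0.4 kcal/mol: within the allowance; without the median added the miss is 2.8 kcal/mol; this step is one of the 248 steps counted.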